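`COc1ccc(-c2cc[n:8]cc2)cc1.[CH2:5]1[O:4][O:9]1`

As drawn, N8 is a ring nitrogen with no substituent, flanked by two ring carbons that each carry one hydrogen, O4 stands in a three-membered ring with O9 and C5, and the step reads `COc1ccc(-c2cc[n:8]cc2)cc1.[CH2:5]1[O:4][O:9]1>>COc1ccc(-c2cc[n+:8]([O-:4])cc2)cc1.[CH2:5]=[O:9]`. The step drawn here, read from left to right, is an oxidation of a pyridine at nitrogen to its N-oxide by a dioxirane. The pyridine is a six-membered ring of five carbons and N8. The ring carbon para to N8 carries a phenyl ring, and the para position of that phenyl ring carries a methoxy group. N8 has a formal charge of zero in this molecule. The dioxirane is the parent compound of its kind: C5 bears two hydrogens and is bonded to both O4 and O9, and the two oxygens are bonded to each other. The product side holds two molecules. One of them carries O4 on N8, with a formal positive charge on N8 and a formal negative charge on O4. N8 there has three bonded neighbours, the two ring carbons and O4, and O4 is bonded to N8 alone. The other molecule is formaldehyde, made up of C5, its two hydrogens and O9. O4 passes from the three-membered ring to N8. N8-O4 is the new bond, and it joins the two reactant molecules. O4-O9 breaks, and O4-C5 breaks. O9-C5 rises to a double bond. Reaction energies are differences between the separate, relaxed molecules of the two sides; the energies are electronic, in the gas phase; the geometries come from B3LYP-D3(BJ)/def2-SVP and stay the same at both levels. This step's reaction energy is -33.9 kcal/mol at B3LYP/def2-SVP and -34.6 kcal/mol at B3LYP-D3(BJ)/def2-SVP: the reaction energy shifts by -0.7 kcal/mol. For this class (36 counted steps), the median shift is -0.7 kcal/mol and eight of ten fall between -1.3 kcal/mol and -0.3 kcal/mol; not among those counted, this step lies inside that span. For a further step in this class, the estimate of the reaction energy at B3LYP-D3(BJ)/def2-SVP is the value at B3LYP/def2-SVP less 0.7 kcal/mol; 0.6 kcal/mol is the margin, that span's farthest reach from its median; what the margin covers is the shift's spread among the counted steps, not the error of either level; a margin of more than half the median (0.6 kcal/mol on 0.7 kcal/mol) leaves the sign of the shift settled in eight cases of ten and its size open between -1.3 kcal/mol and -0.3 kcal/mol: what carries over is which way, not how far. Worked on this step, -33.9 kcal/mol less 0.7 kcal/mol makes -34.6 kcal/mol: the value at B3LYP-D3(BJ)/def2-SVP, to the tenth; taken over unchanged, the value at B3LYP/def2-SVP would lie 0.7 kcal/mol from the one at B3LYP-D3(BJ)/def2-SVP. On the same geometries the more reliable ωB97M-V/def2-TZVP gives this step a reaction energy of -27.1 kcal/mol.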